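The ethoxy member: `CCO[C@H:6]([CH:7]=[CH2:8])[O:1][C:4](C)=[CH2:3]>>CCO/[CH:6]=[CH:7]\[CH2:8][CH2:3][C:4](C)=[O:1]`; the tert-butyl member: `CC(C)(C)[C@H:6]([CH:7]=[CH2:8])[O:1][C:4](C)=[CH2:3]>>CC(C)(C)/[CH:6]=[CH:7]\[CH2:8][CH2:3][C:4](C)=[O:1]`. As drawn, from left to right, either reaction is a Claisen-type [3,3]-sigmatropic rearrangement of an allyl vinyl or allyl aryl ether, sulfide or amine.

The two reactants differ at one place: the group on C6 is ethoxy in the ethoxy member and tert-butyl in the tert-butyl member. Each reactant is an open-chain ether whose oxygen, O1, links two carbons. One of them, C4, carries a methyl group and a double bond to the methylene end C3. The other, C6, carries one hydrogen, the varied group and a vinyl unit, in which C7 is double-bonded to the methylene end C8. In both reactions C3-C8 forms and O1-C6 breaks. In the same step C4-O1 rises to a double bond, C3-C4 drops to a single bond, C7-C8 drops to a single bond and C6-C7 rises to a double bond. The reacting atoms form a ring of six atoms at the transition state, in a boat shape. The varied group stands directly on C6, an atom of the breaking bond. Both products are open-chain methyl ketones with C4 as the carbonyl carbon, joined through the chain C3-C8 to a carbon-carbon double bond between C7 and C6. That double bond carries the ethoxy group in the product of the ethoxy member and the tert-butyl group in the product of the tert-butyl member.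

No lower barrier is named where the two lie within 1.0 kcal/mol; the energies at both levels rest on the geometries optimised at B3LYP-D3(BJ)/def2-SVP; the numbers compared are electronic energies in the gas phase; the zero of both barriers is the reactant at its lowest located minimum. The ethoxy member comes to a barrier of 31.6 kcal/mol at M06-2X/def2-TZVP, the tert-butyl member to one of 40.3 kcal/mol, a gap of 8.7 kcal/mol with the ethoxy member as the lower. At ωB97M-V/def2-TZVP the barrier is 30.1 kcal/mol for the ethoxy member and 39.2 kcal/mol for the tert-butyl member: the two lie 9.1 kcal/mol apart, and the ethoxy member has the lower barrier. From M06-2X/def2-TZVP to ωB97M-V/def2-TZVP the ethoxy member's barrier moves by -1.5 kcal/mol and the tert-butyl member's by -1.1 kcal/mol; the tert-butyl member's barrier less the ethoxy member's makes a gap of +8.7 kcal/mol before the change and of +9.1 kcal/mol after, a move of 0.4 kcal/mol. With 1,459 pairs of 1,490 reactions of this class counted, 1.2 kcal/mol is the median size of a barrier's move and 0.2 kcal/mol that of a gap's; eight of ten gaps move by 0.4 kcal/mol or less; counted over the 820 pairs whose gap is called at M06-2X/def2-TZVP: the same order at ωB97M-V/def2-TZVP in 753, the other order in none, too close to call in 67; this pair is among those counted. When a further pair of the class is taken up, the estimate of the gap at ωB97M-V/def2-TZVP is the gap at M06-2X/def2-TZVP, to within 0.4 kcal/mol in eight cases of ten; the barriers themselves move at least twice as far: 1.2 kcal/mol in the median against 0.2 kcal/mol; these numbers leave aside how near either level comes to the truth. This pair's gap moves by 0.4 kcal/mol, within the 0.4 kcal/mol that eight of ten keep; and the order stands: the lower barrier is the ethoxy member's at M06-2X/def2-TZVP and at ωB97M-V/def2-TZVP.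

How often such an estimate holds was counted on some computed cases of the class; for further cases it may hold less often.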